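`CC[c:8]1o[cH:7][cH:3][cH:1]1.N#C/[CH:9]=[CH:6]/Cl`

Notes to self, one cycloaddition step. The ring in which the bonds change runs C8, C1, C3, C7, C6, C9: at the saddle point the reacting atoms form a ring of six atoms, and the approach is exo. The whole step reads `CC[c:8]1o[cH:7][cH:3][cH:1]1.N#C/[CH:9]=[CH:6]/Cl>>CC[C@:8]12O[C@H:7]([CH:3]=[CH:1]1)[C@H:6](Cl)[C@H:9]2C#N`.

The diene part sits inside the furan `CC[c:8]1o[cH:7][cH:3][cH:1]1`. C8 carries the ethyl group and is joined to the ring oxygen, C7 is the other carbon next to that oxygen, and C1 and C3 lie between them. The alkene is `N#C/[CH:9]=[CH:6]/Cl`, with the cyano group on C9 and the chlorine on C6. Two bonds form: C8-C9 forms and C7-C6 forms. Inside the furan, C8-C1 drops to a single bond, C3-C7 drops to a single bond, and C1-C3 rises to a double bond. In the alkene, C9-C6 drops to a single bond. The product `CC[C@:8]12O[C@H:7]([CH:3]=[CH:1]1)[C@H:6](Cl)[C@H:9]2C#N` keeps the oxygen as a bridge between C8 and C7, so it is bicyclic.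

Bookkeeping to keep in mind: the saddle point and the minima on both sides were optimised once, and every other level is a single point on those structures. Convention for everything below: the level is B3LYP-D3(BJ)/def2-SVP in the gas phase and the energies are given in electronic energy, unless something else is named; a barrier is counted from the separated molecules.

Questions I want answered. How high is the barrier at the geometry's own level? What does each of the other levels give for this saddle point? How exothermic or endothermic does each make the step? By how much does each differ from the starting value, and in which direction?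

Barriers come before anything else. Across all five levels, the barrier in electronic energy above the separated molecules in the gas phase, always with the saddle point and the minima on both sides as optimised at B3LYP-D3(BJ)/def2-SVP, comes to 12.8 kcal/mol at B3LYP-D3(BJ)/def2-SVP, 23.2 kcal/mol at B3LYP/def2-SVP, 16.4 kcal/mol at B3LYP-D3(BJ)/def2-TZVP, 14.4 kcal/mol at M06-2X/6-311+G(d,p) and 17.5 kcal/mol at M06-2X/def2-TZVP.

Now the reaction energies, same order. The geometry's own level yields a -10.3 kcal/mol reaction energy in electronic energy between the separate, relaxed molecules of the two sides at B3LYP-D3(BJ)/def2-SVP in the gas phase. With the dispersion term left out, the result is a -0.2 kcal/mol reaction energy in electronic energy between the separate, relaxed molecules of the two sides at B3LYP/def2-SVP//B3LYP-D3(BJ)/def2-SVP in the gas phase. The next single point has a -5.7 kcal/mol reaction energy in electronic energy between the separate, relaxed molecules of the two sides at B3LYP-D3(BJ)/def2-TZVP//B3LYP-D3(BJ)/def2-SVP in the gas phase. Then comes a -15.6 kcal/mol reaction energy in electronic energy between the separate, relaxed molecules of the two sides at M06-2X/6-311+G(d,p)//B3LYP-D3(BJ)/def2-SVP in the gas phase. The remaining one is a -11.6 kcal/mol reaction energy in electronic energy between the separate, relaxed molecules of the two sides at M06-2X/def2-TZVP//B3LYP-D3(BJ)/def2-SVP in the gas phase.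

Finally the shifts of the barrier. On the dispersion term: at B3LYP-D3(BJ)/def2-SVP, in electronic energy, the D3(BJ) dispersion term lowers the barrier, counted from the separated molecules, by 10.3 kcal/mol. For the same functional with the other basis set, set against B3LYP-D3(BJ)/def2-SVP, B3LYP-D3(BJ)/def2-TZVP//B3LYP-D3(BJ)/def2-SVP raises the barrier, counted from the separated molecules, by 3.5 kcal/mol, both in electronic energy in the gas phase. Turning to the other functional, set against B3LYP-D3(BJ)/def2-SVP, M06-2X/6-311+G(d,p)//B3LYP-D3(BJ)/def2-SVP raises the barrier, counted from the separated molecules, by 1.6 kcal/mol, both in electronic energy in the gas phase. And to close the list, set against B3LYP-D3(BJ)/def2-SVP, M06-2X/def2-TZVP//B3LYP-D3(BJ)/def2-SVP raises the barrier, counted from the separated molecules, by 4.7 kcal/mol, both in electronic energy in the gas phase.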